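`CO[Si](OC)(OC)[C@@H:3]([O:8][CH:2]=[CH2:4])[CH:9]=[CH2:5]`

The bonds to be made and broken on this board are C4-C5 and O8-C3, in the step `CO[Si](OC)(OC)[C@@H:3]([O:8][CH:2]=[CH2:4])[CH:9]=[CH2:5]>>CO[Si](OC)(OC)/[CH:3]=[CH:9]\[CH2:5][CH2:4][CH:2]=[O:8]`.

Reading the drawing, C3 carries the silicon with its three methoxy groups, the oxygen O8 and the alkene carbon C9. O8 links C3 to C2, C2 is double-bonded to C4, and C9 is double-bonded to C5. C4-C5 forms and O8-C3 breaks. Around them, C2-O8 rises to a double bond, C3-C9 rises to a double bond, C4-C2 drops to a single bond and C9-C5 drops to a single bond. In the product C2 is an aldehyde carbon, and the silicon stands on C3. The step drawn here, read from left to right, is a Claisen-type [3,3]-sigmatropic rearrangement of an allyl vinyl or allyl aryl ether, sulfide or amine.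

The saddle point and the minima on both sides are optimised at B3LYP-D3(BJ)/def2-SVP in gas phase, and each other level here is a single point on those geometries. At that saddle point the calculation has the reacting atoms C3, C9, C5, C4, C2 and O8 in a ring of six atoms, a chair.

We have three things to ask. How high is the barrier on these structures at their own level? What do the four other levels give for this saddle point? And how far does each of them differ from the geometry's own level?

One convention for the whole board: here the level is B3LYP-D3(BJ)/def2-SVP in the gas phase, energies are told in electronic energy and a barrier is measured from the reactant at its lowest located minimum, save where something else is named. The saddle point has a barrier that comes to 22.8 kcal/mol in electronic energy above the reactant at its lowest located minimum at B3LYP-D3(BJ)/def2-SVP in the gas phase. Keeping those coordinates, the calculation gives a barrier that comes to 26.6 kcal/mol in electronic energy above the reactant at its lowest located minimum at B3LYP/def2-SVP//B3LYP-D3(BJ)/def2-SVP in the gas phase. The next line on the board carries a barrier that comes to 26.2 kcal/mol in electronic energy above the reactant at its lowest located minimum at PBE0-D3(BJ)/def2-SVP//B3LYP-D3(BJ)/def2-SVP in the gas phase. Beneath it we write a barrier that comes to 29.9 kcal/mol in electronic energy above the reactant at its lowest located minimum at M06-2X/6-31G(d)//B3LYP-D3(BJ)/def2-SVP in the gas phase. The column closes with a barrier that comes to 31.5 kcal/mol in electronic energy above the reactant at its lowest located minimum at M06-2X/def2-TZVP//B3LYP-D3(BJ)/def2-SVP in the gas phase.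

Now the other end of the path, the product against the reactant. We begin a second column with a reaction energy that comes to -22.5 kcal/mol in electronic energy between the reactant and the product, each at its lowest located minimum at B3LYP-D3(BJ)/def2-SVP in the gas phase. Next in this column stands a reaction energy that comes to -21.0 kcal/mol in electronic energy between the reactant and the product, each at its lowest located minimum at B3LYP/def2-SVP//B3LYP-D3(BJ)/def2-SVP in the gas phase. Beneath it comes a reaction energy that comes to -23.3 kcal/mol in electronic energy between the reactant and the product, each at its lowest located minimum at PBE0-D3(BJ)/def2-SVP//B3LYP-D3(BJ)/def2-SVP in the gas phase. These structures then give a reaction energy that comes to -21.0 kcal/mol in electronic energy between the reactant and the product, each at its lowest located minimum at M06-2X/6-31G(d)//B3LYP-D3(BJ)/def2-SVP in the gas phase. The entry that closes the column is a reaction energy that comes to -18.9 kcal/mol in electronic energy between the reactant and the product, each at its lowest located minimum at M06-2X/def2-TZVP//B3LYP-D3(BJ)/def2-SVP in the gas phase.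

Back to the barrier, and to our third question, with the lines taken in the order of the column. On the opening line, with B3LYP-D3(BJ)/def2-SVP as the reference, B3LYP/def2-SVP//B3LYP-D3(BJ)/def2-SVP gives a barrier, counted from the reactant at its lowest located minimum, that is 3.8 kcal/mol higher, in electronic energy in the gas phase. On the second line, with B3LYP-D3(BJ)/def2-SVP as the reference, PBE0-D3(BJ)/def2-SVP//B3LYP-D3(BJ)/def2-SVP gives a barrier, counted from the reactant at its lowest located minimum, that is 3.4 kcal/mol higher, in electronic energy in the gas phase. On the third line, with B3LYP-D3(BJ)/def2-SVP as the reference, M06-2X/6-31G(d)//B3LYP-D3(BJ)/def2-SVP gives a barrier, counted from the reactant at its lowest located minimum, that is 7.1 kcal/mol higher, in electronic energy in the gas phase. And on the fourth, with B3LYP-D3(BJ)/def2-SVP as the reference, M06-2X/def2-TZVP//B3LYP-D3(BJ)/def2-SVP gives a barrier, counted from the reactant at its lowest located minimum, that is 8.7 kcal/mol higher, in electronic energy in the gas phase.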